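`O=C(C(F)(F)F)[C:7]#[N+:4][S-:8].CC[C:5](C1CC1)=[O:3]`

Notes to self, for later. In the first molecule, C7 is bonded to a carbonyl group that carries a trifluoromethyl group. C7 is triple-bonded to N4, which bears the positive charge, and S8 is bonded to N4 and bears the negative charge. In the second molecule, C5 is the carbonyl carbon, with an ethyl group and a cyclopropyl ring on it, and O3 is its oxygen. The reaction as drawn: `O=C(C(F)(F)F)[C:7]#[N+:4][S-:8].CC[C:5](C1CC1)=[O:3]>>CC[C@:5]1(C2CC2)[C:7](C(=O)C(F)(F)F)=[N:4][S:8][O:3]1`. C7-C5 is a new bond, and S8-O3 is a new bond. The product is drawn with a five-membered ring. C5-O3 drops to a single bond, and C7-N4 is drawn triple on the left and double on the right.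

As drawn, from left to right, this step is a 1,3-dipolar cycloaddition of a nitrile sulfide to a carbonyl group. This way round is computed here as a rival to the other one; whether partners of these two kinds take it in an experiment is not said here.

What I need to keep straight: how high is this saddle point, and which of its several numbers do I mean by the barrier? Which kind of energy, and counted from where? The convention for these notes: what follows is electronic energy at ωB97M-V/def2-TZVP on geometries from B3LYP-D3(BJ)/def2-SVP in the gas phase wherever nothing else is named, with each barrier counted from the separated molecules. The step has a barrier in electronic energy above the separated molecules at ωB97M-V/def2-TZVP//B3LYP-D3(BJ)/def2-SVP in the gas phase that comes to 17.8 kcal/mol.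

How does that figure move from one kind of energy to the next? Next in line stands a barrier in electronic energy with zero-point energy above the separated molecules at ωB97M-V/def2-TZVP//B3LYP-D3(BJ)/def2-SVP in the gas phase that comes to 18.7 kcal/mol. Then comes a barrier in enthalpy above the separated molecules at ωB97M-V/def2-TZVP//B3LYP-D3(BJ)/def2-SVP in the gas phase that comes to 18.1 kcal/mol.

What enters a rate constant is the gap between the saddle point and the reactants at a given temperature and standard state, with the thermal terms included. Going from electronic energy to free energy (harmonic, 1 atm) at B3LYP-D3(BJ)/def2-SVP in the gas phase raises the barrier, counted from the separated molecules, by 15.2 kcal/mol. The step then has a barrier in free energy (harmonic, 1 atm) above the separated molecules at ωB97M-V/def2-TZVP//B3LYP-D3(BJ)/def2-SVP in the gas phase that comes to 33.0 kcal/mol. Handling the low modes after Grimme brings a barrier in free energy (low modes after Grimme, 1 atm) above the separated molecules at ωB97M-V/def2-TZVP//B3LYP-D3(BJ)/def2-SVP in the gas phase that comes to 33.4 kcal/mol. Switching the standard state brings a barrier in free energy (harmonic, 1 M) above the separated molecules at ωB97M-V/def2-TZVP//B3LYP-D3(BJ)/def2-SVP in the gas phase that comes to 31.1 kcal/mol. With the low modes after Grimme, the same switch brings a barrier in free energy (low modes after Grimme, 1 M) above the separated molecules at ωB97M-V/def2-TZVP//B3LYP-D3(BJ)/def2-SVP in the gas phase that comes to 31.5 kcal/mol.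

Everything so far starts from the separated molecules. What happens to the count if the complex of the two partners is the zero? From that complex the step has a barrier in electronic energy above the complex of the two partners at ωB97M-V/def2-TZVP//B3LYP-D3(BJ)/def2-SVP in the gas phase that comes to 21.8 kcal/mol. The same zero carries a barrier in free energy (low modes after Grimme, 1 atm) above the complex of the two partners at ωB97M-V/def2-TZVP//B3LYP-D3(BJ)/def2-SVP in the gas phase that comes to 23.3 kcal/mol.

How far apart do the two zeros lie? Counted from the complex of the two partners the barrier in electronic energy at B3LYP-D3(BJ)/def2-SVP in the gas phase is 7.5 kcal/mol higher than counted from the separated molecules. One caution: in a basis of this size each partner borrows the other's basis functions once the two are close, which lowers the complex and the transition state by a few kcal/mol against the separated molecules (basis-set superposition).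

Now, where the step leads. The path shows a reaction energy in electronic energy between the minima at the two ends of the path at B3LYP-D3(BJ)/def2-SVP in the gas phase that comes to -8.8 kcal/mol. The path also shows a reaction energy in electronic energy between the minima at the two ends of the path at ωB97M-V/def2-TZVP//B3LYP-D3(BJ)/def2-SVP in the gas phase that comes to -25.5 kcal/mol.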